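`C[C@H:7]1[CH2:3][C:4](=O)[O:5]1`

Look at the bonds C3-C7 and O5-C4 in `C[C@H:7]1[CH2:3][C:4](=O)[O:5]1>>C[CH:7]=[O:5].O=[C:4]=[CH2:3]`. The step drawn here, read from left to right, is a [2+2] cycloreversion of a beta-lactone to a ketene and a carbonyl compound.

What are you starting from? Your reactant, `C[C@H:7]1[CH2:3][C:4](=O)[O:5]1`, is one molecule with a four-membered ring of three carbons and one oxygen. Which of its bonds go? C3-C7 breaks and O5-C4 breaks, two ring bonds that share no atom. That cuts the ring into two molecules. On one side you have acetaldehyde, `C[CH:7]=[O:5]`, which holds C7 and O5, and there C7-O5 rises to a double bond. On the other you have ketene, `[CH2:3]=[C:4]=O`, which holds C3 and C4, and there C3-C4 rises to a double bond. Is any pair of atoms newly joined? No: those two double bonds stand between atoms already bonded in the reactant. And what sits at the reacting atoms? C7 carries the methyl group and a hydrogen and is the reactant's one stereocentre. C3 is a methylene carbon. C4 is the lactone's carbonyl carbon. In acetaldehyde, C7 is a carbonyl carbon and the stereocentre is gone.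

A single level serves throughout, B3LYP-D3(BJ)/def2-SVP in the gas phase, for geometries and harmonic frequencies too; throughout this class one molecule becomes two; both reaction energies are differences between the separate, relaxed molecules of the two sides, product side less reactant side. The electronic reaction energy of this step, 31.2 kcal/mol, becomes 25.1 kcal/mol with zero-point energy: the correction amounts to -6.1 kcal/mol. The correction is a change in zero-point energy, the energy that every vibration keeps even at absolute zero: where one molecule splits, some of its vibrations turn into translation and rotation of the two parts, which takes from the product side's zero-point energy. Whatever the class, over 8,144 computed steps in which one molecule becomes two, the largest with 24 non-hydrogen atoms, the corrections have their median at -3.8 kcal/mol; -5.0 kcal/mol to -2.4 kcal/mol holds four in five; without a class to go by, the estimate is the electronic reaction energy less 3.8 kcal/mol, give or take 1.4 kcal/mol. For the 167 steps counted in this class alone the correction has a median of -5.1 kcal/mol and spans -5.8 kcal/mol to -4.6 kcal/mol in four cases of five; the step told here stands under that range. The class's rule gives a further step's reaction energy with zero-point energy as its electronic reaction energy less 5.1 kcal/mol, give or take 0.7 kcal/mol, as far as that range reaches from the median; both margins are on the correction between the two kinds of energy, neither on the level's own error. For this step the coarser estimate is 27.4 kcal/mol, the computed value 25.1 kcal/mol: 2.3 kcal/mol away, outside the coarser rule's margin of 1.4 kcal/mol. By the class's rule the estimate is 31.2 kcal/mol less 5.1 kcal/mol, or 26.1 kcal/mol: a gap of 1.0 kcal/mol to the computed 25.1 kcal/mol, outside that rule's margin of 0.7 kcal/mol; of the two the class's rule lands nearer.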